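The 3,5-difluorophenyl member: `C/[N:2]=[CH:4]/[CH:6]=[C:8](/c1cc(F)cc(F)c1)[CH3:3]>>C[NH:2]/[CH:4]=[CH:6]\[C:8](c1cc(F)cc(F)c1)=[CH2:3]`. The 3-nitrophenyl member: `C/[N:2]=[CH:4]/[CH:6]=[C:8](/c1cccc([N+](=O)[O-])c1)[CH3:3]>>C[NH:2]/[CH:4]=[CH:6]\[C:8](c1cccc([N+](=O)[O-])c1)=[CH2:3]`. Taken from left to right as drawn, each of the two reactions is a [1,5] sigmatropic shift of hydrogen from a methyl group, cis to the imine carbon and facing the lone pair of nitrogen, to the nitrogen of a 1-azadiene, giving a dienamine.

Both reactions share one chain of named atoms and one pattern of bond changes. Each left-hand side is a single molecule, an azadiene whose chain runs from N2 through C4 and C6 to C8. A methyl group stands on N2, and C8 carries a second methyl group, C3, with H3 among its hydrogens. Each right-hand side is again a single molecule, a dienamine: the former H3 now stands on N2, which has become an amine nitrogen, and C3 is the methylene end of the diene. In both reactions H3-N2 is the new bond and H3-C3 is lost. C3-C8 rises to a double bond, and C6-C4 rises to a double bond. C8-C6 drops to a single bond, and C4-N2 drops to a single bond.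

The one group changed from one member to the other is the aryl ring on C8: a 3,5-difluorophenyl ring in the 3,5-difluorophenyl member, a 3-nitrophenyl ring in the 3-nitrophenyl member. On the left-hand and the right-hand side alike, this ring is bonded directly to C8, itself an atom whose bonds change, next to C3 and C6. The two fluorine atoms and the nitro group stand on ring carbons meta to the one bonded to C8.

A difference of 1.0 kcal/mol or less is too close to call; above that, the lower reaction energy is the more negative or less positive one; what is compared throughout is the reaction energy at B3LYP-D3(BJ)/def2-SVP in the gas phase; reactants and products keep the structures optimised at B3LYP-D3(BJ)/def2-SVP, where their harmonic frequencies are computed as well; one definition serves both members: right-hand side less left-hand side, taken between the reactant and the product, each at its lowest located minimum; a molecule's zero-point-corrected energy takes in, beside the electronic energy, the energy that its harmonic vibrations keep at absolute zero. The 3,5-difluorophenyl member's reaction energy in electronic energy amounts to 3.1 kcal/mol, the 3-nitrophenyl member's to 2.0 kcal/mol; the two differ by 1.1 kcal/mol, with the 3-nitrophenyl member the lower. For the reaction energy in the zero-point-corrected energy the calculation returns 3.6 kcal/mol for the 3,5-difluorophenyl member and 2.8 kcal/mol for the 3-nitrophenyl member; with a difference of 0.8 kcal/mol no lower member is named. Subtracting the 3,5-difluorophenyl member's reaction energy from the 3-nitrophenyl member's gives the energy of a formal exchange: the 3-nitrophenyl member's reaction forwards, the 3,5-difluorophenyl member's backwards. Between electronic energy and the zero-point-corrected energy the shifts in reaction energy are +0.5 kcal/mol for the 3,5-difluorophenyl member, +0.8 kcal/mol for the 3-nitrophenyl member; with its sign, the difference is -1.1 kcal/mol before and -0.8 kcal/mol after the change, 0.3 kcal/mol apart. In this class, where 146 pairs of 120 reactions are counted, signs aside, the median is 0.9 kcal/mol for a reaction energy's shift and 0.1 kcal/mol for a difference's change, and 0.3 kcal/mol bounds the change in eight pairs out of ten; 95 pairs can be ranked in electronic energy, and in the zero-point-corrected energy the ranking is unchanged in 88, reversed in none and lost, as too close, in 7; this pair is one of the pairs counted for the class. Looking ahead to the next pair of this class, take the difference as it stands in electronic energy and use that value in the zero-point-corrected energy: eight pairs out of ten stay within 0.3 kcal/mol; the lower member stays the lower in 88 of 95 pairs that can be ranked; one reaction energy alone shifts by 0.9 kcal/mol in the median, at least double the 0.1 kcal/mol of a difference; the accuracy of the harmonic treatment is not what these counts test. In this pair the difference changes by 0.3 kcal/mol, within the rule's 0.3 kcal/mol; the ranking that can be given in electronic energy, with the 3-nitrophenyl member lower, is too close to call in the zero-point-corrected energy.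

How often such an estimate holds was counted on some computed cases of the class; for further cases it may hold less often.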